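The forecaster could see the structures, the bonds that change, the level, the medium and what was asked. It could see no number of the calculation. The step as drawn is `COC(=O)[C:4]1=[C:2](c2ccc(C#N)cc2)[CH2:6][S:3](=O)(=O)[CH2:7]1>>COC(=O)[C:4]([C:2](c1ccc(C#N)cc1)=[CH2:6])=[CH2:7].O=[S:3]=O`. The step drawn here, read from left to right, is a cheletropic loss of sulfur dioxide from a 3-sulfolene to a diene.

The reactant is a five-membered ring of S3, C6, C2, C4 and C7. S3 carries two oxygen atoms, and C2 and C4 share the drawn ring double bond. C2 bears a para-cyanophenyl group and C4 bears a methyl ester group. C6 and C7 are methylene carbons, each bonded to S3. C6-S3 and C7-S3 break. The two oxygen atoms stay on S3 and leave with it as sulfur dioxide. C6-C2 rises to a double bond and C4-C7 rises to a double bond, while C2-C4 drops to a single bond. C6 and C7 end as the methylene ends of the diene, with C2 and C4 as its inner carbons. The cyano group and the ester group are untouched in the drawn change.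

The forecaster reasoned that the unsubstituted ring would give a reference barrier. The forecaster pictured the new diene as conjugated with the aryl ring on one inner carbon and the ester on the other. The forecaster expected delocalisation into both groups to stabilise the diene developing at the saddle point. That delocalisation should lower the barrier somewhat from the reference. The forecaster thought that the ester on C4 would be the stronger and more directly conjugating acceptor for C7. It concluded that C7-S3 would stretch less than C6-S3 at the saddle point. The forecaster judged that both bonds would remain short of full separation there. It also expected much of the reorganisation of the pi bonds to be under way, which should place the saddle point about midway along the path.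

In the calculation, the saddle point has a single imaginary frequency of 317i cm-1, and the path runs in one stage. The path begins with C6-S3 at 1.84 Å at the reactant end of the path and C7-S3 at 1.83 Å. Next comes C6-S3 at 2.38 Å at the transition state. The forecast of 2.48 Å for C6-S3 came out 0.10 Å too long, which counts as a hit. The other carbon-sulfur bond shows C7-S3 at 2.28 Å. The forecast of 2.36 Å for C7-S3 came out 0.08 Å too long, which counts as a hit.

The bond orders are of Wiberg's kind, in the IAO basis and the charges are IAO charges, at B3LYP-D3(BJ)/def2-SVP. For the two bonds to sulfur, the bond order of C6-S3 at the transition state, 0.30, is smaller than that of C7-S3, 0.36. What of the carbon chain that becomes the diene? The computed saddle point carries a C6-C2 bond order of 1.41 at the transition state, a C4-C7 bond order of 1.36 and a C2-C4 bond order of 1.38.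

Where does the charge go on the atoms that part? For sulfur the series runs from a charge of 1.93 e on S3 at the reactant end of the path to a charge of 1.52 e on S3 at the transition state. One methylene carbon runs from a charge of -0.45 e on C6 at the reactant end of the path to a charge of -0.32 e on C6 at the transition state. The other runs from a charge of -0.44 e on C7 at the reactant end of the path to a charge of -0.31 e on C7 at the transition state.

How far along the path does the saddle point stand? In the motion across it, C6-S3 makes up 47% of the stretching of the two breaking bonds in the imaginary mode, and C7-S3 makes up 53% of the stretching of the two breaking bonds in the imaginary mode. C6-S3 stands at 62% of its change in bond order at the transition state, and C7-S3 stands at 52% of its change in bond order. On average the two breaking bonds stand at 57% of their change in bond order, with a synchronicity of 0.91 at the transition state. The blind forecast that the transition state would be central holds: the transition state is central.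

The energies remain. The level is ωB97M-V/def2-TZVP//B3LYP-D3(BJ)/def2-SVP in the gas phase and the energies are given in free energy (low modes after Grimme, 1 M), unless something else is named; a barrier is counted from the minimum at the reactant end of the path. For the whole step, the calculation yields a reaction energy of 7.3 kcal/mol in free energy (low modes after Grimme, 1 M) between the minima at the two ends of the path at ωB97M-V/def2-TZVP//B3LYP-D3(BJ)/def2-SVP in the gas phase. The climb to the saddle point comes out as a 30.9 kcal/mol barrier in free energy (low modes after Grimme, 1 M) above the minimum at the reactant end of the path at ωB97M-V/def2-TZVP//B3LYP-D3(BJ)/def2-SVP in the gas phase. The blind forecast of 30.0 kcal/mol for the barrier in free energy (low modes after Grimme, 1 M) above the minimum at the reactant end of the path at ωB97M-V/def2-TZVP//B3LYP-D3(BJ)/def2-SVP in the gas phase came out 0.9 kcal/mol too low, which counts as a hit.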